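`[Pd+:5]<-1(<-[P:6](c2ccccc2)(c2ccccc2)CC[P:1]1(c1ccccc1)c1ccccc1)[CH2:3][CH2:4]c1c(-n2nc(c3c2nc(C(C)C)[nH]c3=O)SC)c(Cl)cc(Cl)c1`

The organic partner is an arylethyl chain held on Pd5 through C3, with H4 and a benzene ring on C4; that ring also carries chlorine and a fused nitrogen heterocycle. Here is the step: `[Pd+:5]<-1(<-[P:6](c2ccccc2)(c2ccccc2)CC[P:1]1(c1ccccc1)c1ccccc1)[CH2:3][CH2:4]c1c(-n2nc(c3c2nc(C(C)C)[nH]c3=O)SC)c(Cl)cc(Cl)c1>>[PdH+:5]<-1<-2(<-[CH2:3]=[CH:4]1c1c(-n3nc(SC)c4c3nc([nH]c4=O)C(C)C)c(Cl)cc(c1)Cl)<-[P:6](CC[P:1]2(c1ccccc1)c1ccccc1)(c1ccccc1)c1ccccc1`

As drawn, the step is a beta-hydride elimination at cationic palladium. By the drawing, Pd5-H4 forms, and C4-H4 breaks; C4 joins Pd5 as part of the bound alkene. The neural network potential OrbMol v2 supplied the energies and structures. At the start Pd5 holds bis(diphenylphosphino)ethane. The drawing omits it, but at the start H4 and C4 are already held by Pd5, an agostic contact. The system holds a single positive charge overall, and no counterion was included. At the start C3 stands across Pd5 from P6, at the end the former H4 from P1; forms with the ligands rearranged were left out.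

The forecaster, given the kind of step, the drawing and a short note on the start but no number, reasoned that the agostic cation had already done much of the work, leaving only a slide of H4 onto Pd5 and a turn of C3-C4 towards a side-on hold. An electron-poor metal pulling hard on the hydrogen pointed to a small barrier. The chelate was taken to keep H4 opposite P1 and C3 opposite P6; a hydride facing a strong phosphine donor looked uncomfortable, though donor phosphines helped the metal accept it. The aryl group on C4 promised some conjugation with the new double bond, and the benzylic C4-H4 was thought weak. The ortho group on that ring, however, seemed likely to twist it, limit that gain and press on the phenyl groups on phosphorus. All this placed the hydride-alkene form a little above the agostic minimum. The forecaster pictured a late saddle, with H4 almost a true hydride and C4-H4 mostly broken.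

Now the calculation, point by point. C4-H4 is 1.17 Å in the first minimum and 1.71 Å at the saddle point. The guess of 1.48 Å for C4-H4 at the saddle lay 0.23 Å too short. At the transition state Pd5-H4 is 1.60 Å, in the second minimum 1.57 Å. For Pd5-H4 at the saddle the forecast stood at 1.64 Å, 0.04 Å too long. Pd5-C4 runs from 2.37 Å in the first minimum to 2.26 Å in the transition structure. Pd5-C3 reads 2.14 Å in the transition structure, against 2.02 Å in the first minimum and 2.25 Å in the second minimum. At the saddle point C3-C4 stands at 1.41 Å; it is 1.50 Å in the first minimum and 1.37 Å in the second minimum. Pd5-P1 is 2.33 Å at the saddle, against 2.25 Å in the first minimum and 2.37 Å in the second minimum, and Pd5-P6 stands at 2.29 Å at the transition state, against 2.35 Å in the first minimum and 2.26 Å in the second minimum.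

OrbMol v2 aims to copy ωB97M-V/def2-TZVPD, and a small network taught at that level on similar steps corrected the electronic energies. At the transition state the angle P6-Pd5-H4 is 99°, in the second minimum 86°. Barriers count from the starting minimum, as gas-phase electronic energy. The step climbs over a barrier that comes to 7.2 kcal/mol. A single starting conformer underlies the barrier. The guess for the barrier, 5.0 kcal/mol, proved 2.2 kcal/mol too low. The second minimum sits 4.9 kcal/mol above the first. The forecast of 3.0 kcal/mol for end minus start turned out 1.9 kcal/mol too low. One barrier of the step, forward or back, is near the error of the method. Electronic energies contain no zero-point energy, while a hydrogen moves in this step.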